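What sits on the reacting atoms, before any energy is asked for? Take the two molecules as drawn: `O=Cc1ccc([C:3]#[N+:8][S-:2])cc1` and `Br[C:4]#[CH:7]`. In the first, C3 carries a benzene ring with a formyl group at the para position, and a triple bond joins C3 to N8. N8 bears the formal plus charge, and the terminal S2 bears the formal minus charge and no substituent. In the second, a triple bond joins C4 and C7; C4 carries the bromine and C7 the hydrogen. One end of the first molecule has an aryl group on it and the other end has nothing, while one end of the second has a bromine and the other a hydrogen.

Which bonds must form? The two ends of the first molecule can meet the two carbons of the second in two ways. One path is `O=Cc1ccc([C:3]#[N+:8][S-:2])cc1.Br[C:4]#[CH:7]>>O=Cc1ccc(-[c:3]2[n:8][s:2][c:4](Br)[cH:7]2)cc1`: here C3-C7 forms and S2-C4 forms, and the bromine-bearing carbon ends up bonded to sulfur. The other path is `O=Cc1ccc([C:3]#[N+:8][S-:2])cc1.Br[C:4]#[CH:7]>>O=Cc1ccc(-[c:3]2[n:8][s:2][cH:7][c:4]2Br)cc1`: here C3-C4 forms and S2-C7 forms, and the bromine-bearing carbon ends up bonded to the aryl-bearing carbon. These are the substituted carbon at sulfur path and the substituted carbon at carbon path. Each product contains a five-membered ring with sulfur and nitrogen side by side. The atoms are the same on both paths, and only the pairing differs.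

Which pairing should come at the lower barrier? The forecaster reasoned that C4 beside the aryl-bearing C3 would force the bromine toward the arene. It reasoned that C4 at the bare sulfur S2 would avoid this, since a soft, long-bonding atom should tolerate a neighbour easily. The forecaster argued that the nucleophilic sulfur should bond to the carbon perturbed by the bromine, and that the small C7 with its larger orbital coefficient should pair with C3. The forecaster expected that the substituted carbon at sulfur path would have the lower barrier.

Energies come in here, and the level is ωB97M-V/def2-TZVP//B3LYP-D3(BJ)/def2-SVP in the gas phase and the energies are given in electronic energy, unless something else is named; a barrier is counted from the separated molecules. The blind forecast that the substituted carbon at sulfur path would have the lower barrier does not hold: the barrier in electronic energy above the separated molecules at ωB97M-V/def2-TZVP//B3LYP-D3(BJ)/def2-SVP in the gas phase on the substituted carbon at carbon path, 10.9 kcal/mol, and that on the substituted carbon at sulfur path, 11.8 kcal/mol, are about the same.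

What does a separation of that kind amount to? The barrier in electronic energy above the separated molecules at ωB97M-V/def2-TZVP//B3LYP-D3(BJ)/def2-SVP in the gas phase of the substituted carbon at sulfur path and that of the substituted carbon at carbon path lie 0.9 kcal/mol apart, which counts as about the same. Can either path be named from it? The substituted carbon at carbon path and the substituted carbon at sulfur path lie too close to name a winner.

How far have the new bonds come at each transition state? To answer that, the measure has to be fixed: bond orders are Wiberg bond orders in the IAO basis, at B3LYP-D3(BJ)/def2-SVP. Where do the two saddle points stand on their way? The transition state is early in both paths. Each forming bond can be asked about separately. C3-C7 stands at 18% of its change in bond order at the transition state of the substituted carbon at sulfur path, and S2-C4 stands at 17% of its change in bond order. Does that count as one bond running in front of the other? C3-C7 and S2-C4 are about equally far along at the transition state of the substituted carbon at sulfur path. The same two questions go to the rival path. S2-C7 stands at 20% of its change in bond order at the transition state of the substituted carbon at carbon path, and C3-C4 stands at 17% of its change in bond order. At the transition state of the substituted carbon at carbon path, S2-C7 and C3-C4 are about equally far along.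

The two paths can then be set side by side, one measure at a time. For the share of the change made so far, the mean share of their change in bond order that the two forming bonds have made at the transition state of the substituted carbon at carbon path, 19%, and that at the transition state of the substituted carbon at sulfur path, 17%, are about the same. Does the evenness of the two bonds separate the paths? The synchronicity at the transition state of the substituted carbon at carbon path, 0.90, is smaller than that at the transition state of the substituted carbon at sulfur path, 0.98.

What of the products, which differ in where the bromine stands? The reaction energy in electronic energy between the separate, relaxed molecules of the two sides at ωB97M-V/def2-TZVP//B3LYP-D3(BJ)/def2-SVP in the gas phase on the substituted carbon at carbon path, -91.4 kcal/mol, and that on the substituted carbon at sulfur path, -91.9 kcal/mol, are about the same.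

One further pair of numbers stands beside these. The barrier in electronic energy above the separated molecules at B3LYP-D3(BJ)/def2-SVP in the gas phase on the substituted carbon at carbon path, 7.8 kcal/mol, and that on the substituted carbon at sulfur path, 8.1 kcal/mol, are about the same.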